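`c1ccc([N+:3](=[CH2:9])[O-:7])cc1.COCC[C:4]#[CH:5]`

The nitrogen N3 of `c1ccc([N+:3](=[CH2:9])[O-:7])cc1` carries a phenyl ring and a formal positive charge, and it has two further neighbours: O7, with a formal negative charge, and C9, a methylene end joined to N3 by a double bond. Its partner `COCC[C:4]#[CH:5]` is a terminal alkyne: C5 carries one hydrogen, and C4 carries a methoxyethyl chain whose ether oxygen stands two carbons away from C4. As drawn, the two give `COCC[C:4]1=[CH:5][CH2:9][N:3](c2ccccc2)[O:7]1`, a molecule with a five-membered ring. That ring runs from O7 through C4, C5, C9 and N3 back to O7. The phenyl ring stays on N3, the methoxyethyl chain stays on C4, and the hydrogen stays on C5.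

As drawn, from left to right, this step is a 1,3-dipolar cycloaddition of a nitrone to an alkyne.

Two bonds form, C9-C5 and O7-C4. The methylene end C9 joins C5, the alkyne carbon bearing hydrogen, and O7 joins C4, the carbon bearing the chain. C9-N3 drops to a single bond. C5-C4, drawn triple in the alkyne, is drawn double in the ring.

From here on, what follows is electronic energy at B3LYP-D3(BJ)/def2-SVP in the gas phase, with each barrier counted from the complex of the two partners, wherever nothing else is named. The bond orders are of Wiberg's kind, in the IAO basis. The two pairs of atoms to watch along the path are C9 with C5 and O7 with C4. In the calculation, once 25% of the stretch of the path in which the bonds change lies behind, the electronic energy at B3LYP-D3(BJ)/def2-SVP in the gas phase has come to 10.7 kcal/mol above the complex of the two partners; C9-C5 measures 2.32 Å (bond order 0.21), O7-C4 measures 2.37 Å (0.15).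

Where does the transition state lie? The transition state is reached at 35% of the stretch of the path in which the bonds change. How high is the barrier on this path? The calculation gives a 12.0 kcal/mol barrier above the complex of the two partners, in electronic energy at B3LYP-D3(BJ)/def2-SVP in the gas phase. Beside it stands a 15.9 kcal/mol barrier above the complex of the two partners, in electronic energy at ωB97M-V/def2-TZVP//B3LYP-D3(BJ)/def2-SVP in the gas phase. How far have the two forming bonds come at the transition state? Early or late is judged here by the bond orders: on average the two forming bonds have come 28% of their way at the transition state (early under 40%, late over 60%), which makes it early; the place on the way, in per cent of the stretch, is a second measure. Along the path the bonds change in one stage.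

The next point to look at concerns the same pairs, C9 with C5 and O7 with C4. On the computed path, once 76% of the stretch of the path in which the bonds change lies behind, the electronic energy at B3LYP-D3(BJ)/def2-SVP in the gas phase has come to 16.8 kcal/mol below the complex of the two partners; C9-C5 measures 1.62 Å (bond order 0.92), O7-C4 measures 1.81 Å (0.71). At 76% of that stretch the path is not yet at its end: the energy there lies 31.1 kcal/mol above the minimum at the product end of the path. The step has a reaction energy of -47.9 kcal/mol between the minima at the two ends of the path, in electronic energy at B3LYP-D3(BJ)/def2-SVP in the gas phase.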